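The bonds to be made in `O=[C:7]=[C:2](F)F.CC(C)([N+](=O)[O-])[C:1]#[CH:5]>>CC(C)([N+](=O)[O-])[C:1]1=[CH:5][C:7](=O)[C:2]1(F)F` are C2-C1 and C7-C5, and what has to be given up is one bond each of the multiple bonds C2-C7 and C5-C1. As drawn, from left to right, this step is a [2+2] cycloaddition of a ketene with an alkyne to a cyclobutenone. The ketene `O=[C:7]=[C:2](F)F` is a chain of oxygen, C7 and C2: C7 stands between the oxygen and C2, with a double bond to each, and C2 carries two fluorine atoms. The alkyne `[CH:5]#[C:1]C(C)(C)[N+](=O)[O-]` is terminal: C5 carries one hydrogen, and C1 carries a quaternary carbon that bears two methyl groups and a nitro group, with a formal positive charge on its nitrogen and a formal negative charge on one of its oxygens. New in `CC(C)([C:1]1=[CH:5][C:7](=O)[C:2]1(F)F)[N+](=O)[O-]` is a four-membered ring of C1, C5, C7 and C2: C7 is now a ketone carbon lying between C5 and the difluorinated C2, and C1 and C5 are the two ends of the ring's double bond. On geometries from B3LYP-D3(BJ)/def2-SVP throughout: electronic energies in the gas phase, with barriers from the separated molecules. The barrier of this step: 7.4 kcal/mol at M06-2X/def2-TZVP; 7.5 kcal/mol at ωB97M-V/def2-TZVP; the move, +0.1 kcal/mol. Computed alike, 102 steps of its class show a median move of -0.8 kcal/mol; between -1.5 kcal/mol and 0.0 kcal/mol fall eight of ten moves: this step lies over the upper end of that span. On a next step computed alike the M06-2X/def2-TZVP barrier and the class's median together estimate the barrier that ωB97M-V/def2-TZVP would give, allowance 0.8 kcal/mol: among the steps counted the allowance covered eight of ten or more. If nothing is added, this step's barrier at M06-2X/def2-TZVP is 0.1 kcal/mol off the one at ωB97M-V/def2-TZVP; the median puts the sum at 6.6 kcal/mol, a distance of 0.9 kcal/mol: outside the allowance; here the barrier at M06-2X/def2-TZVP taken as it is lies nearer than the sum. This step is not among the 102 steps counted.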